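`CC(C)[C:7]#[N+:3][O-:5].C/[CH:8]=[CH:2]/C=O>>CC(C)[C:7]1=[N:3][O:5][C@@H:8](C)[C@@H:2]1C=O`

`CC(C)[C:7]#[N+:3][O-:5].C/[CH:8]=[CH:2]/CO>>CC(C)[C:7]1=[N:3][O:5][C@H:8](C)[C@H:2]1CO`

As drawn, from left to right, either reaction is a 1,3-dipolar cycloaddition of a nitrile oxide to an alkene.

The single change between the two structures lies on the alkene: the formyl member carries a formyl group on C2, and the hydroxymethyl member carries a hydroxymethyl group on that same atom. The nitrile oxide is the same molecule in both reactions. Its C7 bears an isopropyl group and is triply bonded to N3; N3 carries the positive formal charge, and O5, bonded to N3, carries the negative one. The alkene is crotonaldehyde in the formyl member and crotyl alcohol in the hydroxymethyl member, each drawn trans, with a methyl group on C8. In both reactions two bonds form, C7-C2 and O5-C8. The double bond C2-C8 drops to a single bond, the triple bond C7-N3 becomes a double bond, and no bond breaks. The changed group stands directly on a reacting atom: C2 is one end of the new bond C7-C2. Each product is an isoxazoline, a five-membered ring of C7, N3, O5, C8 and C2, with the isopropyl group on C7 and the methyl group on C8, while C2 keeps the group of its member.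

The level B3LYP-D3(BJ)/def2-SVP and the gas phase apply to every barrier here; the zero of both barriers is the separated molecules; no lower barrier is named where the two lie within 1.0 kcal/mol; one set of geometries, from B3LYP-D3(BJ)/def2-SVP, serves both kinds of energy, and the harmonic frequencies come from there too; the zero-point-corrected energy is the electronic energy plus the zero-point energy of the harmonic vibrations.

In electronic energy the calculation gives 4.6 kcal/mol for the formyl member and 8.1 kcal/mol for the hydroxymethyl member; the formyl member's is the lower by 3.5 kcal/mol.

In the zero-point-corrected energy the barrier is 5.6 kcal/mol for the formyl member and 8.9 kcal/mol for the hydroxymethyl member, a gap of 3.3 kcal/mol with the formyl member as the lower.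

From electronic energy to the zero-point-corrected energy the formyl member's barrier moves by +1.0 kcal/mol and the hydroxymethyl member's by +0.8 kcal/mol; the gap between the two, counted as the hydroxymethyl member's barrier less the formyl member's, changes from +3.5 kcal/mol to +3.3 kcal/mol, by 0.2 kcal/mol.

Over 781 counted pairs, made of 884 reactions of this class, 0.8 kcal/mol is the median size of a barrier's move and 0.2 kcal/mol that of a gap's; eight of ten gaps move by 0.4 kcal/mol or less; counted over the 445 pairs whose gap is called in electronic energy: the same order in the zero-point-corrected energy in 422, the other order in none, too close to call in 23; this pair is among those counted.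

If a further pair of this class is in question, the gap in electronic energy carries over to the zero-point-corrected energy as it is, within 0.4 kcal/mol in eight cases of ten; the barriers themselves move at least twice as far: 0.8 kcal/mol in the median against 0.2 kcal/mol; how true the harmonic treatment is lies outside these numbers.

This pair's own move of the gap, 0.2 kcal/mol, lies within the 0.4 kcal/mol that covers eight cases of ten; and the order stands: the lower barrier is the formyl member's in electronic energy and in the zero-point-corrected energy.

How often such an estimate holds was counted on some computed cases of the class; for further cases it may hold less often.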